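`Clc1ccccc1[C:3]([CH:8]=[C:10]=[O:1])=[O:4].C[C:5]#[CH:9]`

A chlorophenyl ring sits on C3 of the ketene, beside the carbonyl oxygen O4, and a methyl group sits on C5 of propyne, beside the terminal carbon C9: `Clc1ccccc1[C:3]([CH:8]=[C:10]=[O:1])=[O:4].C[C:5]#[CH:9]>>C[c:5]1[o:4][c:3](-c2ccccc2Cl)[cH:8][c:10](=[O:1])[cH:9]1`. As drawn, from left to right, this step is a [4+2] cycloaddition of an alpha-oxoketene with an alkyne to a 4H-pyran-4-one. In the ketene, C3 is joined to C8, which bears one hydrogen and is bonded to C10, and C10 carries O1. Two bonds form, O4-C5 and C10-C9. The drawn product holds a six-membered ring. It keeps the chlorophenyl ring on C3 and the methyl group on C5.

The forecaster reasoned that O4, C3, C8 and C10 would act as a four-atom unit. It reasoned that the carbonyl at C3 would pull further density out of that unit and leave C10 strongly electrophilic. The forecaster argued that the methyl group would direct nucleophilic character to C9 and would stabilise positive charge developing at C5. From the structures one would expect C10-C9 to change first and O4-C5 to close only after the saddle. The forecaster pictured a path running in two stages through one transition state. It judged that a well-formed carbon-carbon bond beside a barely begun carbon-oxygen bond would place the transition state central. The forecaster reasoned that the stiff triple bond of propyne would hold the addition back.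

For the numbers that now enter, unless something else is named, an energy here is an electronic energy at B3LYP-D3(BJ)/def2-SVP in the gas phase, and a barrier is counted from the complex of the two partners. By bond order is meant the Wiberg bond order in the IAO basis, by charge the IAO charge.

Attention goes to the atom pairs C10-C9 and O4-C5: 25% into the stretch of the path in which the bonds change, the electronic energy at B3LYP-D3(BJ)/def2-SVP in the gas phase stands at 18.8 kcal/mol above the complex of the two partners; O4-C5 is 2.39 Å long (bond order 0.08), C10-C9 is 2.07 Å long (0.30). Where does the transition state lie? The transition state lies at 31% of the stretch of the path in which the bonds change. For the saddle point, the calculation finds a barrier in electronic energy above the complex of the two partners at ωB97M-V/def2-TZVP//B3LYP-D3(BJ)/def2-SVP in the gas phase that comes to 24.7 kcal/mol. Right beside it stands a barrier in electronic energy above the complex of the two partners at B3LYP-D3(BJ)/def2-SVP in the gas phase that comes to 19.4 kcal/mol. The blind forecast of 24.0 kcal/mol for the barrier in electronic energy above the complex of the two partners at B3LYP-D3(BJ)/def2-SVP in the gas phase lies 4.6 kcal/mol over the calculated value. Its place on the way is the next matter: the blind forecast that the transition state would be central does not hold: the two forming bonds have made 24% of their change in bond order at the transition state, on average: by that measure (under 40% early, over 60% late) it is early; where it lies on the way, in per cent of the stretch, is another measure.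

Do the two forming bonds change together or one after the other? The blind forecast that C10-C9 would change before O4-C5 along the path holds: along the path O4-C5 lags behind C10-C9. C10-C9 reaches half of its change at 39% of the stretch of the path in which the bonds change, and O4-C5 reaches half of its change at 63% of that stretch. On the shape of the path, the blind forecast that the path would run in two stages does not hold: the path has a single stage.

Back to O4-C5 and C10-C9: 76% into the stretch of the path in which the bonds change, the electronic energy at B3LYP-D3(BJ)/def2-SVP in the gas phase stands at 9.8 kcal/mol below the complex of the two partners; O4-C5 is 1.82 Å long (bond order 0.71), C10-C9 is 1.54 Å long (0.95). The point at 76% of that stretch is not the path's end: its energy stands 46.5 kcal/mol above the minimum at the product end of the path. For the step as a whole, the calculation gives a reaction energy of -56.3 kcal/mol in electronic energy between the minima at the two ends of the path at B3LYP-D3(BJ)/def2-SVP in the gas phase.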